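The bonds to deal with in `Brc1ccc(/[N:1]=[CH:9]/[O:7][c:5]2ccccc2)cc1>>Brc1ccc([N:1]([CH:9]=[O:7])[c:5]2ccccc2)cc1`: C5-N1 has to be made, C5-O7 has to be broken. The step drawn here, read from left to right, is a Chapman rearrangement.

Reactant, atom by atom. It is a neutral formimidate with no formal charges, and it carries two six-membered benzene rings, one at each end of a short chain of N1, C9 and O7. N1 has a double bond to C9 and a single bond to a para-bromophenyl ring, and it bears no hydrogen. C9 is the only carbon of the chain: it bears one hydrogen, the double bond to N1 and a single bond to O7. O7 has two single bonds, one to C9 and one to C5. C5 is a ring carbon of a plain phenyl group, and that ring carries nothing apart from O7. The bromine sits on the other ring, para to N1, away from the reacting atoms.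

Both sides have the same atoms, so this is an isomerisation of one molecule with no partner. C5 gives up O7 and takes N1 as its new neighbour, so the phenyl ring passes from oxygen to nitrogen. O7-C9 rises to a double bond and C9-N1 drops to a single bond. The product is a diaryl formamide: its new features are the C5-N1 bond and the carbonyl group, N1 now bears two aryl rings and the formyl carbon C9, and O7 is bonded to C9 alone. The hydrogen on C9 and the bromine stay where they were.

Barriers from the reactant at its lowest located minimum, in electronic energy, in the gas phase, on geometries optimised at B3LYP-D3(BJ)/def2-SVP. 46.4 kcal/mol at B3LYP/def2-SVP, 44.8 kcal/mol at B3LYP-D3(BJ)/def2-SVP: this step's barrier moves by -1.6 kcal/mol between the two. Among the 102 steps of its class computed alike the median move is -0.3 kcal/mol; between -1.2 kcal/mol and +0.2 kcal/mol lie eight of ten: this step lies under the lower end of that span. Between B3LYP/def2-SVP and B3LYP-D3(BJ)/def2-SVP the class's median move is small, -0.3 kcal/mol: on a next step of this class computed alike it is the allowance that counts: 0.9 kcal/mol around the barrier at B3LYP/def2-SVP with the median added, as in eight of ten or more of these steps. For this step the sum is 46.1 kcal/mol and the barrier at B3LYP-D3(BJ)/def2-SVP 44.8 kcal/mol: 1.3 kcal/mol apart, outside the allowance.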